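The bonds to be made and broken are those of `C/[N+:5]([CH2-:4])=[CH:9]\C#N.C[Se][CH:6]=[CH2:2]>>C[Se][C@@H:6]1[C@@H:9](C#N)[N:5](C)[CH2:4][CH2:2]1`. C9-C6 and C4-C2 are the new bonds, and C6-C2 drops to a single bond. No atom is lost: every atom of the two reactants stands in the product. The first reactant, `[CH2-:4]/[N+:5](C)=[CH:9]/C#N`, is an azomethine ylide. Its three-atom chain runs C4, N5, C9: C4 is a methylene end with a formal negative charge, N5 bears a methyl group and a formal positive charge, and C9 carries one hydrogen and the cyano group and is doubly bonded to N5. The second reactant, `[CH2:2]=[CH:6][Se]C`, is a vinyl selenide: a methylselanyl group stands on C6, and C2 is the terminal methylene carbon of the double bond. The two ends of the chain, C4 and C9, bond to the two carbons of that double bond, and the labels give the pairing: C9 bonds to C6, and C4 bonds to C2. The carbon with the cyano group is thus joined to the carbon with the selenium, and the two methylene carbons are joined to each other. Read around the ring of the product, `C[Se][C@H:6]1[CH2:2][CH2:4][N:5](C)[C@@H:9]1C#N`, the atoms run N5, C9, C6, C2, C4 and back to N5: a five-membered ring, a pyrrolidine. The formal charges of the ylide are gone, and N5 is a neutral amine nitrogen with three single bonds, to C4, to C9 and to its methyl group. The cyano group stays on C9 and the methylselanyl group on C6, so these two groups stand on adjacent ring carbons. No hydrogen shifts: C4 and C2 each keep two, C9 and C6 each keep one. C9 and C6 are stereocentres, and the product is drawn with both configurations defined. The calculation treats all this as a single step, through a transition state of exo shape.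

Each number in a solvent rests on single points at the gas-phase geometries, in electronic energy at B3LYP-D3(BJ)/def2-SVP, and is set against the gas phase; the barrier is counted from the complex of the two partners; up to 0.5 kcal/mol counts as about the same. The calculation gives this step a barrier of 3.9 kcal/mol in the gas phase. For acetonitrile, the conductor-like model raises the barrier by 0.8 kcal/mol; SMD raises it by 0.8 kcal/mol. For toluene, the conductor-like model raises the barrier by 0.4 kcal/mol; SMD raises it by 0.4 kcal/mol: both count as about the same as in the gas phase. Between the two solvents in the conductor-like model the barrier differs by 0.4 kcal/mol, which counts as about the same. The charges are IAO charges. The labelled atoms are C4, N5 and C9 of the ylide chain and C6 and C2 of the vinyl group; at them C9-C6 and C4-C2 form, and C6-C2 drops to a single bond. At the transition state the labelled atoms bear 0.14 e less charge, signs aside, than at the reactant end of the path. Take the 7,221 steps computed alike whose labelled atoms bear over 0.10 e less charge, signs aside, at the transition state: in every 100 of them acetonitrile in the conductor-like model lowers the barrier in 31, leaves it about the same in 37 and raises it in 32; this step is among the 32 with the higher barrier; in SMD acetonitrile raises this step's barrier.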